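All four paths start from the same two molecules, the dipole `c1ccc([N+:6](=[CH2:3])[O-:4])cc1` and the alkene `C[C:1](C(F)(F)F)=[CH2:9]`. In the dipole, N6 carries the phenyl ring and stands between the methylene carbon C3 and the oxygen O4. In the alkene, C1 carries the methyl and trifluoromethyl groups, and C9 is the methylene end. Each path joins both ends of the dipole to both ends of the alkene in the same step and closes a ring of five atoms. The fork lies in which alkene carbon meets which end of the dipole. One pairing is drawn in `c1ccc([N+:6](=[CH2:3])[O-:4])cc1.C[C:1](C(F)(F)F)=[CH2:9]>>C[C@:1]1(C(F)(F)F)[CH2:3][N:6](c2ccccc2)[O:4][CH2:9]1`: C3-C1 and O4-C9 form, the substituted carbon is bonded to carbon and to C9, and the product is `C[C@@]1(C(F)(F)F)CON(c2ccccc2)C1`. The other pairing is drawn in `c1ccc([N+:6](=[CH2:3])[O-:4])cc1.C[C:1](C(F)(F)F)=[CH2:9]>>C[C@@:1]1(C(F)(F)F)[O:4][N:6](c2ccccc2)[CH2:3][CH2:9]1`: C3-C9 and O4-C1 form, the substituted carbon is bonded to oxygen, and the product is `C[C@]1(C(F)(F)F)CCN(c2ccccc2)O1`. Each pairing goes by two names, endo and exo, with methyl as the reference group. That makes four paths: endo and exo substituted carbon at carbon, and endo and exo substituted carbon at oxygen.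

How far have the forming bonds come at each transition state, and how high is each barrier? Unless the sentence names something else, read every energy as electronic energy at ωB97M-V/def2-TZVP on geometries from B3LYP-D3(BJ)/def2-SVP in the gas phase and every barrier as measured from the separated molecules. By bond order is meant the Wiberg bond order in the IAO basis, by charge the IAO charge, at B3LYP-D3(BJ)/def2-SVP.

Start with the endo substituted carbon at carbon path, where C3-C1 and O4-C9 form. In the calculation, the two forming bonds have made 36% of their change in bond order on average at the transition state of the endo substituted carbon at carbon path, and O4-C9 and C3-C1 are about equally far along at the transition state of the endo substituted carbon at carbon path. The same structure comes with a barrier on the endo substituted carbon at carbon path of 8.3 kcal/mol in electronic energy above the separated molecules at ωB97M-V/def2-TZVP//B3LYP-D3(BJ)/def2-SVP in the gas phase. The exo form makes the same two bonds. Here the two forming bonds have made 36% of their change in bond order on average at the transition state of the exo substituted carbon at carbon path, and at the transition state of the exo substituted carbon at carbon path, O4-C9 and C3-C1 are about equally far along. This form shows a barrier on the exo substituted carbon at carbon path of 8.0 kcal/mol in electronic energy above the separated molecules at ωB97M-V/def2-TZVP//B3LYP-D3(BJ)/def2-SVP in the gas phase.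

The second pairing makes C3-C9 and O4-C1. For its endo form, the two forming bonds have made 32% of their change in bond order on average at the transition state of the endo substituted carbon at oxygen path. That structure comes with a barrier on the endo substituted carbon at oxygen path of 7.8 kcal/mol in electronic energy above the separated molecules at ωB97M-V/def2-TZVP//B3LYP-D3(BJ)/def2-SVP in the gas phase. For its exo form, the two forming bonds have made 32% of their change in bond order on average at the transition state of the exo substituted carbon at oxygen path. This form has a barrier on the exo substituted carbon at oxygen path of 7.1 kcal/mol in electronic energy above the separated molecules at ωB97M-V/def2-TZVP//B3LYP-D3(BJ)/def2-SVP in the gas phase.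

How do the two oxygen paths stand to each other? The barrier in electronic energy above the separated molecules at ωB97M-V/def2-TZVP//B3LYP-D3(BJ)/def2-SVP in the gas phase of the exo substituted carbon at oxygen path and that of the endo substituted carbon at oxygen path lie 0.7 kcal/mol apart, which counts as about the same, and the exo substituted carbon at oxygen path and the endo substituted carbon at oxygen path lie too close to name a winner. The four barriers cover a range of 1.2 kcal/mol between the lowest and the highest value of the barrier in electronic energy above the separated molecules at ωB97M-V/def2-TZVP//B3LYP-D3(BJ)/def2-SVP in the gas phase in the series. Going from the endo substituted carbon at carbon path to the exo substituted carbon at oxygen path lowers the barrier in electronic energy above the separated molecules at ωB97M-V/def2-TZVP//B3LYP-D3(BJ)/def2-SVP in the gas phase by 1.2 kcal/mol, from 8.3 kcal/mol to 7.1 kcal/mol. For the remaining pair, the barrier in electronic energy above the separated molecules at ωB97M-V/def2-TZVP//B3LYP-D3(BJ)/def2-SVP in the gas phase on the exo substituted carbon at carbon path, 8.0 kcal/mol, and that on the endo substituted carbon at oxygen path, 7.8 kcal/mol, are about the same.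

What sets the transition states apart? As for their position on the path, the transition state is early in all four paths. How evenly do the two new bonds grow on each path? In rising order of the synchronicity at the transition state: the exo substituted carbon at oxygen path, 0.83, and the endo substituted carbon at oxygen path, 0.84, about the same; the exo substituted carbon at carbon path, 0.98, and the endo substituted carbon at carbon path, 0.99, about the same. The next question concerns the oxygen of the dipole. In rising order of the charge on O4 at the transition state: the endo substituted carbon at oxygen path, -0.45 e, and the exo substituted carbon at oxygen path, -0.45 e, about the same; the endo substituted carbon at carbon path, -0.42 e, and the exo substituted carbon at carbon path, -0.42 e, about the same. And the two alkene carbons? The calculation places C1 with a charge of 0.01 e at the transition state of the exo substituted carbon at oxygen path and C9 with a charge of -0.30 e. The other exo structure carries C1 with a charge of -0.08 e at the transition state of the exo substituted carbon at carbon path and C9 with a charge of -0.20 e.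

Each path ends in its ring of five atoms. In rising order of the reaction energy in electronic energy between the separate, relaxed molecules of the two sides at ωB97M-V/def2-TZVP//B3LYP-D3(BJ)/def2-SVP in the gas phase: the endo substituted carbon at oxygen path, -40.0 kcal/mol, and the exo substituted carbon at oxygen path, -40.0 kcal/mol, and the endo substituted carbon at carbon path, -39.4 kcal/mol, and the exo substituted carbon at carbon path, -39.2 kcal/mol, about the same.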